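A: In `C[C:1]([CH3:6])=[C:4](C)[C:5](c1cccnc1)=[O:9]>>C[C:1](=[CH2:6])/[C:4](C)=[C:5](/c1cccnc1)[OH:9]` the bond to make is H6-O9 and the bond to break is H6-C6.

B: And the skeleton between those two atoms?

A: Reading the two sides, C6-C1 rises to a double bond and C4-C5 rises to a double bond, while C1-C4 drops to a single bond and C5-O9 drops to a single bond. The other methyl group on C1, the methyl group on C4 and the pyridine ring on C5 stay as drawn.

B: So H6 leaves the methyl carbon C6 and ends on the carbonyl oxygen O9, at the far end of the chain C6, C1, C4, C5, O9. What class of step is that?

A: As drawn, from left to right, this step is a [1,5] sigmatropic shift of hydrogen from a methyl group, cis to the carbonyl group, to the oxygen of an enone or enal, giving a dienol.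

B: Where do the structures come from?

A: The saddle point and the minima on both sides were optimised at B3LYP-D3(BJ)/def2-SVP, and every other level here is a single point on those geometries.

B: Then the open questions are these. How high is the barrier for carrying H6 across at each level, how far does the number differ from one level to the next, and what does the reaction energy come to?

A: For the convention, the level is B3LYP-D3(BJ)/def2-SVP in the gas phase, the energies are given in electronic energy and a barrier is counted from the reactant at its lowest located minimum, unless something else is named.

B: Take the shifts before the barriers. What does the first single point do?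

A: In electronic energy in the gas phase, the change from B3LYP-D3(BJ)/def2-SVP to M06-2X/6-31G(d)//B3LYP-D3(BJ)/def2-SVP raises the barrier, counted from the reactant at its lowest located minimum, by 5.3 kcal/mol.

B: And the same functional on the other basis set?

A: In electronic energy in the gas phase, the change from B3LYP-D3(BJ)/def2-SVP to M06-2X/def2-TZVP//B3LYP-D3(BJ)/def2-SVP raises the barrier, counted from the reactant at its lowest located minimum, by 3.1 kcal/mol.

B: Now a different functional on that basis set.

A: In electronic energy in the gas phase, the change from B3LYP-D3(BJ)/def2-SVP to ωB97M-V/def2-TZVP//B3LYP-D3(BJ)/def2-SVP raises the barrier, counted from the reactant at its lowest located minimum, by 3.9 kcal/mol.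

B: And the remaining level?

A: In electronic energy in the gas phase, the change from B3LYP-D3(BJ)/def2-SVP to ωB97X-D/def2-TZVP//B3LYP-D3(BJ)/def2-SVP raises the barrier, counted from the reactant at its lowest located minimum, by 4.0 kcal/mol.

B: Those are the shifts. What are the barriers themselves, in the same order?

A: With the saddle point and the minima on both sides kept as optimised at B3LYP-D3(BJ)/def2-SVP, the barrier in electronic energy above the reactant at its lowest located minimum in the gas phase comes to 28.7 kcal/mol at B3LYP-D3(BJ)/def2-SVP, 34.0 kcal/mol at M06-2X/6-31G(d), 31.8 kcal/mol at M06-2X/def2-TZVP, 32.6 kcal/mol at ωB97M-V/def2-TZVP and 32.7 kcal/mol at ωB97X-D/def2-TZVP.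

B: Now the reaction energies, from the reactant to the dienol, in that order again.

A: The calculation arrives at an 11.7 kcal/mol reaction energy between the reactant and the product, each at its lowest located minimum, in electronic energy at B3LYP-D3(BJ)/def2-SVP in the gas phase. Next comes a 13.4 kcal/mol reaction energy between the reactant and the product, each at its lowest located minimum, in electronic energy at M06-2X/6-31G(d)//B3LYP-D3(BJ)/def2-SVP in the gas phase. Then there is a 9.0 kcal/mol reaction energy between the reactant and the product, each at its lowest located minimum, in electronic energy at M06-2X/def2-TZVP//B3LYP-D3(BJ)/def2-SVP in the gas phase. The fourth entry is an 11.1 kcal/mol reaction energy between the reactant and the product, each at its lowest located minimum, in electronic energy at ωB97M-V/def2-TZVP//B3LYP-D3(BJ)/def2-SVP in the gas phase. The fifth is a 12.1 kcal/mol reaction energy between the reactant and the product, each at its lowest located minimum, in electronic energy at ωB97X-D/def2-TZVP//B3LYP-D3(BJ)/def2-SVP in the gas phase.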